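`COC(=O)[C:4]1=[C:9](c2ccc(C#N)cc2)[CH2:7][O:8][C:6](=O)[CH2:2]1`

Let us stand at the board and read what is drawn. We have a six-membered lactone ring. An ester group sits on C4, and an aryl ring carrying a cyano group sits on C9. These two carbons share the ring double bond. Next to them are two methylene carbons: C2 links C4 to the carbonyl carbon C6, and C7 links C9 to the ring oxygen O8.

Here is the step as drawn: `COC(=O)[C:4]1=[C:9](c2ccc(C#N)cc2)[CH2:7][O:8][C:6](=O)[CH2:2]1>>COC(=O)[C:4]([C:9](c1ccc(C#N)cc1)=[CH2:7])=[CH2:2].O=[C:6]=[O:8]`.

As drawn, from left to right, this step is a retro-hetero-Diels-Alder loss of carbon dioxide from a 3,6-dihydro-2-pyranone to a diene.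

Reading across the arrow, we see that C2-C6 and C7-O8 break, and C6 leaves with O8 as carbon dioxide. C4-C9 drops to a single bond, while C2-C4, C9-C7 and C6-O8 rise to double bonds.

Now we bring in a forecaster who had only such drawings. The forecaster reasoned that the ester group and the aryl ring should both delocalize the developing pi system. It argued that extrusion from such a ring would need heating and that these conjugating groups would take a little off the barrier. The forecaster thought that forming carbon dioxide should outweigh the loss of the two broken sigma bonds. It expected the product diene to gain less than a planar diene would, and it still expected the step to be downhill on electronic energy.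

So how high is the climb? Before we answer, we fix our terms: unless something else is named, an energy here is an electronic energy at ωB97M-V/def2-TZVP on geometries from B3LYP-D3(BJ)/def2-SVP in the gas phase, and a barrier is counted from the reactant at its lowest located minimum. For our saddle point, the calculation gives a 49.1 kcal/mol barrier in electronic energy above the reactant at its lowest located minimum at ωB97M-V/def2-TZVP//B3LYP-D3(BJ)/def2-SVP in the gas phase.

The blind forecast of 36.0 kcal/mol for the barrier in electronic energy above the reactant at its lowest located minimum at ωB97M-V/def2-TZVP//B3LYP-D3(BJ)/def2-SVP in the gas phase was 13.1 kcal/mol too low.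

The minimum at the reactant end of the path is a starting point of its own. From that minimum we have a 48.6 kcal/mol barrier in electronic energy above the minimum at the reactant end of the path at ωB97M-V/def2-TZVP//B3LYP-D3(BJ)/def2-SVP in the gas phase.

Next we change the level and leave the structures alone: keeping the structures of the saddle point and of the minima on both sides as B3LYP-D3(BJ)/def2-SVP gave them, the barrier in electronic energy above the reactant at its lowest located minimum in the gas phase is 43.4 kcal/mol at B3LYP-D3(BJ)/def2-SVP, 43.0 kcal/mol at B3LYP/6-31G(d), 49.7 kcal/mol at M06-2X/6-311+G(d,p), 50.5 kcal/mol at M06-2X/def2-TZVP and 49.1 kcal/mol at ωB97M-V/def2-TZVP. Let us take the shifts one at a time, each against the level that made the geometries.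

Going from B3LYP-D3(BJ)/def2-SVP to B3LYP/6-31G(d)//B3LYP-D3(BJ)/def2-SVP, in electronic energy in the gas phase, moves the barrier, counted from the reactant at its lowest located minimum, by 0.4 kcal/mol, which counts as about the same.

Going from B3LYP-D3(BJ)/def2-SVP to M06-2X/6-311+G(d,p)//B3LYP-D3(BJ)/def2-SVP, in electronic energy in the gas phase, raises the barrier, counted from the reactant at its lowest located minimum, by 6.2 kcal/mol.

Going from B3LYP-D3(BJ)/def2-SVP to M06-2X/def2-TZVP//B3LYP-D3(BJ)/def2-SVP, in electronic energy in the gas phase, raises the barrier, counted from the reactant at its lowest located minimum, by 7.1 kcal/mol.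

Where does the step lead us?

The path has a -2.6 kcal/mol reaction energy in electronic energy between the minima at the two ends of the path at ωB97M-V/def2-TZVP//B3LYP-D3(BJ)/def2-SVP in the gas phase.

The path also has a -3.1 kcal/mol reaction energy in electronic energy between the minima at the two ends of the path at B3LYP-D3(BJ)/def2-SVP in the gas phase.

The two sides have a 1.7 kcal/mol reaction energy in electronic energy between the separate, relaxed molecules of the two sides at ωB97M-V/def2-TZVP//B3LYP-D3(BJ)/def2-SVP in the gas phase.

The blind forecast of -9.0 kcal/mol for the reaction energy in electronic energy between the separate, relaxed molecules of the two sides at ωB97M-V/def2-TZVP//B3LYP-D3(BJ)/def2-SVP in the gas phase was 10.7 kcal/mol too low.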